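`C[CH:8]([CH3:7])[S@@:9](C)=[N:2]C(=O)C1CC1`

A: S9 carries a methyl group and C8, and C8 carries a methyl group and C7. The other neighbour of S9 is N2, which bears the cyclopropyl carbonyl group.

B: Write the step out.

A: As drawn, it is `C[CH:8]([CH3:7])[S@@:9](C)=[N:2]C(=O)C1CC1>>C[CH:8]=[CH2:7].C[S:9][NH:2]C(=O)C1CC1`.

B: And its class?

A: The step drawn here, read from left to right, is a syn elimination of a sulfilimine over five centres, the nitrogen taking the beta hydrogen, giving an alkene and a sulfenamide.

B: Which bonds change?

A: H7-N2 forms, H7-C7 breaks and C8-S9 breaks, while C7-C8 rises to a double bond and N2-S9 drops to a single bond.

B: What would one expect from these structures alone, before any energy?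

A: The forecaster reasoned that the acyl group on N2 would make that nitrogen a weaker internal base and raise the barrier somewhat. It thought that a sulfilimine nitrogen would still be a good hydrogen acceptor. The forecaster argued that the extra methyl on C8 would stabilize the partial positive character building there.

B: And the energy of the whole step?

A: The forecaster reasoned that H7-C7 and C8-S9 would be traded for H7-N2 and a new pi bond in C7-C8. It assumed that H7-N2 would be a strong bond and the sulfur-nitrogen double bond a weak one. The balance should lie on the uphill side.

B: How high is the barrier, then?

A: The setting, unless another is named: electronic energy, ωB97M-V/def2-TZVP//B3LYP-D3(BJ)/def2-SVP, the gas phase, with a barrier measured from the reactant at its lowest located minimum. The calculation gives a barrier of 33.5 kcal/mol in electronic energy above the reactant at its lowest located minimum at ωB97M-V/def2-TZVP//B3LYP-D3(BJ)/def2-SVP in the gas phase. The blind forecast of 27.0 kcal/mol for the barrier in electronic energy above the reactant at its lowest located minimum at ωB97M-V/def2-TZVP//B3LYP-D3(BJ)/def2-SVP in the gas phase lies 6.5 kcal/mol under the calculated value.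

B: What stands beside that number on the same geometries?

A: Level after level on the same structures (the saddle point and the minima on both sides, from B3LYP-D3(BJ)/def2-SVP), the barrier in electronic energy above the reactant at its lowest located minimum in the gas phase reads 22.3 kcal/mol at B3LYP-D3(BJ)/def2-SVP, 32.1 kcal/mol at M06-2X/def2-TZVP, 28.8 kcal/mol at ωB97X-D/6-311+G(d,p), 26.9 kcal/mol at ωB97X-D/def2-SVP and 33.5 kcal/mol at ωB97M-V/def2-TZVP.

B: Measured against the level of the geometry itself?

A: Taking the levels one by one, from B3LYP-D3(BJ)/def2-SVP to ωB97X-D/def2-SVP//B3LYP-D3(BJ)/def2-SVP the barrier, counted from the reactant at its lowest located minimum, rises by 4.6 kcal/mol; both barriers are in electronic energy in the gas phase. Next, from B3LYP-D3(BJ)/def2-SVP to ωB97X-D/6-311+G(d,p)//B3LYP-D3(BJ)/def2-SVP the barrier, counted from the reactant at its lowest located minimum, rises by 6.5 kcal/mol; both barriers are in electronic energy in the gas phase. Then, from B3LYP-D3(BJ)/def2-SVP to M06-2X/def2-TZVP//B3LYP-D3(BJ)/def2-SVP the barrier, counted from the reactant at its lowest located minimum, rises by 9.8 kcal/mol; both barriers are in electronic energy in the gas phase.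

B: And with a continuum around the molecule?

A: In the first of four continuum treatments, the barrier, counted from the reactant at its lowest located minimum, rises by 2.6 kcal/mol on the way from the gas phase into a conductor-like polarizable continuum model of acetonitrile, at B3LYP-D3(BJ)/def2-SVP, in electronic energy. In the second, the barrier, counted from the reactant at its lowest located minimum, rises by 2.4 kcal/mol on the way from the gas phase into the SMD (solvation model based on density) continuum model of acetonitrile, at B3LYP-D3(BJ)/def2-SVP, in electronic energy. In the third, the barrier, counted from the reactant at its lowest located minimum, rises by 1.4 kcal/mol on the way from the gas phase into a conductor-like polarizable continuum model of toluene, at B3LYP-D3(BJ)/def2-SVP, in electronic energy. In the fourth, the barrier, counted from the reactant at its lowest located minimum, moves by 0.9 kcal/mol on the way from the gas phase into the SMD (solvation model based on density) continuum model of toluene, at B3LYP-D3(BJ)/def2-SVP, in electronic energy: the two values count as about the same.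

B: Where does the step lead?

A: The path shows a reaction energy of -2.5 kcal/mol in electronic energy between the minima at the two ends of the path at ωB97M-V/def2-TZVP//B3LYP-D3(BJ)/def2-SVP in the gas phase. The calculation adds a reaction energy of -8.6 kcal/mol in electronic energy between the minima at the two ends of the path at B3LYP-D3(BJ)/def2-SVP in the gas phase. The step also has a reaction energy of 2.5 kcal/mol in electronic energy between the separate, relaxed molecules of the two sides at ωB97M-V/def2-TZVP//B3LYP-D3(BJ)/def2-SVP in the gas phase.

B: How does the last of these stand against the forecast?

A: The blind forecast of 4.0 kcal/mol for the reaction energy in electronic energy between the separate, relaxed molecules of the two sides at ωB97M-V/def2-TZVP//B3LYP-D3(BJ)/def2-SVP in the gas phase lies 1.5 kcal/mol over the calculated value and counts as a hit.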